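Two groups sit on the five-membered carbon ring of the reaction `CC(=O)c1ccc([C:8]2=[CH:4][C@@H:7]([SiH3:6])[CH:9]=[CH:3]2)cc1>>CC(=O)c1ccc([C:8]2=[CH:3][C@H:9]([SiH3:6])[CH:7]=[CH:4]2)cc1`: a silyl group, with its silicon Si6, on C7, and a phenyl ring on C8, which carries an acetyl group para to that junction. C7 is the one saturated ring carbon and holds a hydrogen beside the silicon. C8 holds no hydrogen, while C4, C9 and C3 hold one each. C4 stands between C7 and C8, so a single ring atom separates the silyl-bearing carbon from the aryl-bearing carbon on that side. On the other side of C7 lie C9 and C3, and C3 closes the ring at C8. The double bonds as drawn join C8 to C4 and C9 to C3.

On the right of the arrow the silicon is bonded to C9, a direct neighbour of C7 in the ring. Si6-C9 forms and Si6-C7 breaks, so the silyl group travels one position round the ring. No hydrogen changes its carbon: C7 keeps its hydrogen and C9 keeps its own. With the silicon gone, C7 takes up a double bond to its other neighbour, so C7-C4 rises to a double bond. C9 becomes the saturated carbon, so C9-C3 drops to a single bond. At the aryl-bearing carbon the double bond changes partner: C3-C8 rises to a double bond and C8-C4 drops to a single bond. The aryl group stays on C8, and in the product C3 stands between C9 and C8, again a single ring atom between the two substituted carbons. Read without labels, the two structures differ solely in the stereo mark at the silyl-bearing carbon: the product as drawn is the mirror image of the reactant.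

No structure was relaxed in a solvent: each number there rests on single points at the gas-phase geometries and is set against the gas phase; energies are electronic, at B3LYP-D3(BJ)/def2-SVP, the barrier counted from the minimum at the reactant end of the path; 0.5 kcal/mol or less counts as about the same. For this silyl shift the calculation gives a barrier of 14.1 kcal/mol in the gas phase. With the conductor-like model, acetonitrile lowers the barrier by 0.3 kcal/mol; toluene lowers it by 0.2 kcal/mol: both count as about the same as in the gas phase. With SMD, acetonitrile lowers the barrier by 0.2 kcal/mol; toluene leaves it unchanged to the tenth of a kcal/mol: both count as about the same as in the gas phase. The conductor-like model and SMD lie within 0.5 kcal/mol of each other in the barrier, for each solvent. The charges are IAO charges. The labelled atoms are, as drawn, the silicon Si6 and the five ring carbons C7, C9, C3, C8 and C4, and at them Si6-C9 forms, Si6-C7 breaks, C7-C4 and C3-C8 rise to double bonds, and C9-C3 and C8-C4 drop to single bonds. Signs aside, the labelled atoms bear about as much charge at the transition state as at the reactant end of the path. Take 100 steps computed alike whose labelled atoms bear about as much charge, signs aside, at the transition state: acetonitrile in the conductor-like model lowers the barrier in 46 of them, leaves it about the same in 36 and raises it in 18; this step is among the 36 with about the same barrier; in SMD acetonitrile leaves this step's barrier about the same.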